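Take nothing on trust; begin with what the drawing shows. The step as drawn is `COC(OC)[C:6]#[N+:7][N-:4][CH:2]=[CH2:3]>>COC(OC)[C:6]1=[N:7][N:4]=[CH:2][CH2:3]1`. C6 carries a carbon that bears two methoxy groups and one hydrogen, and C6 is tied to N7 by a triple bond. N7 bears a formal positive charge, and its neighbour N4 bears a formal negative charge. N4 carries the vinyl unit: C2, with one hydrogen, and C3, a methylene end.

As drawn, from left to right, this step is a 1,5-electrocyclisation of an N-vinyl nitrile imine.

Now read the right-hand side with the same suspicion. C6-C3 forms. The product holds a five-membered ring. C2-C3 drops to a single bond, and N4-C2 rises to a double bond. C6-N7 is drawn triple on the left and double on the right. N4-N7 is drawn single on both sides. The formal charges on N7 and N4 are gone from the product as drawn. C3 keeps its two hydrogens and now stands between C2 and C6.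

A drawing gives no heights and no distances along the way, and those need their terms fixed. For the energies, barriers are counted from the minimum at the reactant end of the path; unless something else is named they are given in electronic energy, in the gas phase, at B3LYP-D3(BJ)/def2-SVP. For the bonds, the charges are IAO charges and the bond orders are of Wiberg's kind, in the IAO basis.

Look at C6 and C3, the two atoms that have to meet. How far apart are they at the first point worth checking, and what does the energy stand at there? At 26% of the stretch of the path in which the bonds change the electronic energy at B3LYP-D3(BJ)/def2-SVP in the gas phase is 16.3 kcal/mol above the minimum at the reactant end of the path, with C6-C3 at 2.44 Å (bond order 0.28).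

Where does the transition state lie? The transition state comes at 31% of the stretch of the path in which the bonds change.

And how high is that saddle point? The computed climb comes out as a barrier of 16.5 kcal/mol in electronic energy above the minimum at the reactant end of the path at B3LYP-D3(BJ)/def2-SVP in the gas phase. Beside it stands a barrier of 13.3 kcal/mol in electronic energy above the minimum at the reactant end of the path at ωB97M-V/def2-TZVP//B3LYP-D3(BJ)/def2-SVP in the gas phase.

How far has the bond change come at that transition state? Judged by how far the bond change has come at the transition state, 26% (under 40% early, over 60% late), the transition state is early; the per cent of the stretch says where it lies on the way, which is another measure.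

The path has a single stage.

Back to the new bond, then. At what place on the path is C6-C3 half changed? C6-C3 is half changed at 49% of the stretch of the path in which the bonds change.

What has become of C6-C3 further along, and where is the energy by then? At 78% of the stretch of the path in which the bonds change the electronic energy at B3LYP-D3(BJ)/def2-SVP in the gas phase is 6.9 kcal/mol below the minimum at the reactant end of the path, with C6-C3 at 1.88 Å (bond order 0.84). At 78% of that stretch the path is not yet at its end: the energy there lies 31.4 kcal/mol above the minimum at the product end of the path. The calculation gives a reaction energy in electronic energy between the minima at the two ends of the path at B3LYP-D3(BJ)/def2-SVP in the gas phase that comes to -38.3 kcal/mol. This step's reaction energy is better taken from ωB97M-V/def2-TZVP, which on the same geometries gives -50.2 kcal/mol.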